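Take the five-membered ring in `o1[cH:8][cH:5][c:1](=[O:3])[nH:7]1`. Which groups sit on the atoms that are going to react? C1 carries the carbonyl oxygen O3 and has N7 as a neighbour. N7 carries a hydrogen and is bonded to the ring oxygen. C8 carries a hydrogen, is bonded to that same ring oxygen, and has C5 as its other neighbour.

Now write the step out in full: `o1[cH:8][cH:5][c:1](=[O:3])[nH:7]1>>O1[C@@H:8]([CH:5]=[C:1]=[O:3])[NH:7]1`. What happens to the ring? N7-C1 breaks and the new bond N7-C8 forms, while C1-C5 rises to a double bond and C5-C8 drops to a single bond. On the product side you read a three-membered ring made of the oxygen, N7 and C8, and C8 now carries the open chain of C5, C1 and O3.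

The saddle point of this step was optimised at B3LYP-D3(BJ)/def2-SVP, and so were the minima on both sides. Every other level here is a single point on those geometries. At that saddle point, four of the five labelled atoms form a ring, and C1-O3, a bond that changes only in its computed order, lies outside it.

You have two questions to put. What does going to another level do to the barrier, and what number does each level give? Energies are given in electronic energy at B3LYP-D3(BJ)/def2-SVP in the gas phase, unless something else is named, and a barrier is counted from the minimum at the reactant end of the path.

Take the shifts before the barriers themselves. In electronic energy in the gas phase, the change from B3LYP-D3(BJ)/def2-SVP to M06-2X/def2-TZVP//B3LYP-D3(BJ)/def2-SVP lowers the barrier, counted from the minimum at the reactant end of the path, by 2.0 kcal/mol. And the remaining level? In electronic energy in the gas phase, the change from B3LYP-D3(BJ)/def2-SVP to ωB97M-V/def2-TZVP//B3LYP-D3(BJ)/def2-SVP lowers the barrier, counted from the minimum at the reactant end of the path, by 2.6 kcal/mol.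

What do you write in your notes for this one saddle point, level by level? The barrier in electronic energy above the minimum at the reactant end of the path in the gas phase, always with the saddle point and the minima on both sides as optimised at B3LYP-D3(BJ)/def2-SVP, comes to 85.8 kcal/mol at B3LYP-D3(BJ)/def2-SVP, 83.8 kcal/mol at M06-2X/def2-TZVP and 83.2 kcal/mol at ωB97M-V/def2-TZVP.

Now turn to the two ends of the path. How far apart are the minima? You start your list with a 44.3 kcal/mol reaction energy in electronic energy between the minima at the two ends of the path at B3LYP-D3(BJ)/def2-SVP in the gas phase. Beside it goes a 38.1 kcal/mol reaction energy in electronic energy between the minima at the two ends of the path at M06-2X/def2-TZVP//B3LYP-D3(BJ)/def2-SVP in the gas phase. The third entry is a 39.3 kcal/mol reaction energy in electronic energy between the minima at the two ends of the path at ωB97M-V/def2-TZVP//B3LYP-D3(BJ)/def2-SVP in the gas phase.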